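Read the drawing first: `[CH:9]#[N+:6][CH2-:3].N#Cc1cccc([C:5]#[CH:8])c1>>N#Cc1cccc([C:5]2=[CH:8][CH:9]=[N:6][CH2:3]2)c1`. C5, one end of the alkyne, carries the aryl ring, and that ring has a cyano group in the meta position. C8, the other end of the alkyne, carries one hydrogen. On the other partner, C9 carries one hydrogen, C3 is a methylene end, and N6 stands between them. The new bonds are C9-C8 and C3-C5. The product is a five-membered ring that keeps the aryl group, and the cyano group comes through as drawn.

As drawn, from left to right, this step is a 1,3-dipolar cycloaddition of a nitrile ylide to an alkyne.

When I plan a reaction I want one number for its barrier, but one saddle point can carry several. How high is this one? Does the figure stay put when the kind of energy changes? And where does the count start?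

The baseline comes first: what follows is electronic energy at ωB97M-V/def2-TZVP on geometries from B3LYP-D3(BJ)/def2-SVP in the gas phase wherever nothing else is named, with each barrier counted from the separated molecules. On that basis the saddle point of this step has a barrier in electronic energy above the separated molecules at ωB97M-V/def2-TZVP//B3LYP-D3(BJ)/def2-SVP in the gas phase that comes to 7.7 kcal/mol.

Now we walk through the kinds of energy, one at a time. The first correction brings a barrier in electronic energy with zero-point energy above the separated molecules at ωB97M-V/def2-TZVP//B3LYP-D3(BJ)/def2-SVP in the gas phase that comes to 8.6 kcal/mol. Next on the ladder stands a barrier in enthalpy above the separated molecules at ωB97M-V/def2-TZVP//B3LYP-D3(BJ)/def2-SVP in the gas phase that comes to 8.3 kcal/mol.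

The number a synthetic chemist usually asks for is the next one. The free energy of activation is the gap in Gibbs free energy between the saddle point and its starting point, the quantity that rate theory ties to the rate constant of a step. For this step the calculation has a barrier in free energy (harmonic, 1 atm) above the separated molecules at ωB97M-V/def2-TZVP//B3LYP-D3(BJ)/def2-SVP in the gas phase that comes to 19.6 kcal/mol.

Two choices remain inside that kind of energy. One is how to handle the low modes, and the calculation offers a barrier in free energy (low modes after Grimme, 1 atm) above the separated molecules at ωB97M-V/def2-TZVP//B3LYP-D3(BJ)/def2-SVP in the gas phase that comes to 20.6 kcal/mol. The other is the standard state, and here the step shows a barrier in free energy (harmonic, 1 M) above the separated molecules at ωB97M-V/def2-TZVP//B3LYP-D3(BJ)/def2-SVP in the gas phase that comes to 17.7 kcal/mol. With both choices made, the figure is a barrier in free energy (low modes after Grimme, 1 M) above the separated molecules at ωB97M-V/def2-TZVP//B3LYP-D3(BJ)/def2-SVP in the gas phase that comes to 18.7 kcal/mol.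

Everything so far counts from the separated molecules. The two partners can also meet as a complex, and that complex is the minimum at the reactant end of the path. From this second zero the saddle point has a barrier in electronic energy above the complex of the two partners at ωB97M-V/def2-TZVP//B3LYP-D3(BJ)/def2-SVP in the gas phase that comes to 11.8 kcal/mol. The same zero gives a barrier in free energy (harmonic, 1 atm) above the complex of the two partners at ωB97M-V/def2-TZVP//B3LYP-D3(BJ)/def2-SVP in the gas phase that comes to 15.1 kcal/mol.

How far apart do the two zeros lie? That question has its own answer, taken at the level of the geometries. In the calculation, counted from the complex of the two partners the barrier in electronic energy at B3LYP-D3(BJ)/def2-SVP in the gas phase is 4.9 kcal/mol higher than counted from the separated molecules. The depth of the complex is no sharp number here: in a double-zeta basis close partners borrow each other's basis functions, and that lowers both the complex and the transition state by a few kcal/mol against the separated molecules.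

Now the end of the path, where the ring stands finished. The step has a reaction energy in electronic energy between the minima at the two ends of the path at B3LYP-D3(BJ)/def2-SVP in the gas phase that comes to -88.8 kcal/mol. The ring closure brings a reaction energy in electronic energy between the minima at the two ends of the path at ωB97M-V/def2-TZVP//B3LYP-D3(BJ)/def2-SVP in the gas phase that comes to -92.0 kcal/mol.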